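Notes to self on one four-centre exchange. What the forecaster could see: the two reactants `C[C:9](=O)[NH2:5]` and `C[CH:6](C)[CH:2]=O`, the two products `C[C:9](=O)[CH:6](C)C` and `O=[CH:2][NH2:5]`, the list of bonds that change, and the method to be used. What it could not see: any number from the calculation.

The bookkeeping from the drawings is simple. C6 carries two methyl groups and one hydrogen, and in the reactant it is bonded to the aldehyde carbon C2. N5 is the amino nitrogen, and in the reactant it sits on the acetyl carbon C9. Between reactants and products, C6-C2 breaks and C9-N5 breaks. In exchange, C6-C9 forms and C2-N5 forms. The four reacting atoms C6, C2, N5 and C9 make up a ring of four atoms at the transition state. Both sides hold one amide and one other carbonyl compound.

Now the forecast. The forecaster reasoned that nothing electronic helps this swap. It reasoned that C6 is saturated, with neither a lone pair nor a low empty orbital to offer, so C6 would have to be held by two carbonyl carbons at once. The nitrogen side was thought to be the easier part, since the lone pair on N5 could begin to engage C2 while the amide bond was still partly there. The carbon-carbon exchange was expected to be the costly part and to set the height of the barrier, which the forecaster expected to be very high. For the position of the transition state, the forecaster argued that the like functional groups on both sides should leave the energy change near zero, so the saddle point should be neither early nor late. On the lengths, the forecaster pictured C6 bridging the two acyl carbons, so C6-C2 should be clearly stretched. It pictured N5 shared between the two carbonyl carbons, and it expected C9-N5 to be stretched to a comparable, intermediate extent. From that even stretching the forecaster concluded that the transition state would be central.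

The energies are electronic energies at B3LYP-D3/TZVP in the gas phase, each side as the set optimised it, each molecule on its own: the energies and the saddle point come from the RGD1 data set, which assigned the saddle point to this reaction with a trained classifier and reports no path followed from it at a DFT level. Ours are the bond orders (Wiberg, IAO basis) and the IAO charges, at B3LYP-D3(BJ)/def2-SVP on the set's geometries.

Geometry comes before energies. For the carbon-carbon bond that breaks, the optimised saddle point has a C6-C2 distance of 2.25 Å at the transition state. On this bond, the forecast of 2.10 Å for C6-C2 was 0.15 Å too short, which counts as a hit. Its forming counterpart on the same carbon shows a C6-C9 distance of 2.24 Å. Turning to the nitrogen, the amide bond that breaks shows a C9-N5 distance of 1.57 Å. The forecast of 1.90 Å for C9-N5 was 0.33 Å too long. The new bond from nitrogen to the aldehyde carbon comes out with a C2-N5 distance of 1.54 Å.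

The bond orders describe the same picture. On the breaking pair: the bond order of C9-N5 at the transition state, 0.74, is larger than that of C6-C2, 0.32. On the forming pair: the bond order of C2-N5 at the transition state, 0.79, is larger than that of C6-C9, 0.33.

How much of its own change has each bond made? For the two bonds at C2: C6-C2 has made 68% of its change in bond order at the transition state, and C2-N5 has made 64% of its change in bond order. For the two bonds at C9: C9-N5 has made 39% of its change in bond order, and C6-C9 has made 34% of its change in bond order. Worth noting for later that at the transition state, C9-N5 is less advanced than C6-C2, and that at the transition state, C2-N5 is further along than C6-C9. Over the whole ring, the four forming and breaking bonds have made 51% of their change in bond order on average at the transition state. The computed structure also has a synchronicity of 0.81 at the transition state. Regarding where the saddle point sits, the blind forecast that the transition state would be central holds: the saddle point is central.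

Energies come at the end. Between the two sides the calculation finds a reaction energy that comes to -0.8 kcal/mol. For the back reaction there is a reverse barrier of 74.2 kcal/mol above the separate products. In the forward direction the result is a barrier above the separate reactants that comes to 73.4 kcal/mol. As for that height, the blind forecast of 92.0 kcal/mol for the barrier was 18.6 kcal/mol too high.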